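`CCc1ccc([C:7]2=[CH:3][C:4](=[O:10])[C:1](=[O:5])[O:9]2)cc1`

Reactant first, groups only. C7 carries the ethyl-substituted aryl ring and a double bond to C3. C3 has one hydrogen and nothing else besides its two ring neighbours. C4 is next to C3 and carries the carbonyl oxygen O10. C1 is next to C4 and carries the carbonyl oxygen O5. O9 bridges C1 and C7. The ring has five members, with two carbonyl carbons side by side and an ester linkage in it. The ethyl group stands para to C7 on the aryl ring, and none of its bonds is in play here.

The step as drawn: `CCc1ccc([C:7]2=[CH:3][C:4](=[O:10])[C:1](=[O:5])[O:9]2)cc1>>CCc1ccc([C:7]([CH:3]=[C:4]=[O:10])=[O:9])cc1.[C-:1]#[O+:5]`.

As drawn, from left to right, this step is a loss of carbon monoxide from a furan-2,3-dione to an alpha-oxoketene.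

Bookkeeping from the drawing. Two bonds break, O9-C1 and C1-C4. C1 leaves with O5, and the fragment left behind is `CCc1ccc([C:7](=[O:9])[CH:3]=[C:4]=[O:10])cc1`. In that fragment O9-C7 rises to a double bond, C3-C7 drops to a single bond and C4-C3 rises to a double bond. C4-O10 is drawn double on both sides. Two atoms deserve a note: C1 loses both ring neighbours, and O9 ends up bonded to C7 alone. C4 ends up in the ketene, with C3 on one side and O10 on the other. The two leaving atoms stay connected to each other through C1-O5, which rises to a triple bond. No new connection appears between atoms that were apart in the ring.

The forecaster reasoned that C1-C4 joined two carbonyl carbons with nothing to reinforce it. The forecaster judged that O9-C1 had partial double-bond character from the ester linkage. C1-C4 should therefore stretch first, and the carbon-oxygen bond should let go only afterwards. The path should then run in two recognisable stages through a single transition state. That transition state should sit centrally on the path. For the barrier the forecaster reasoned that a very stable small molecule would be gained against ring bonds lost.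

Now the calculation, conventions first. For the energies, barriers are counted from the minimum at the reactant end of the path; unless something else is named they are given in electronic energy, in the gas phase, at B3LYP-D3(BJ)/def2-SVP. For the bonds, by bond order is meant the Wiberg bond order in the IAO basis.

Note to self: the percentages below all refer to the stretch of the path where the bonds change, and the things to watch there are the two bonds to C1, as lengths and as bond orders, with the energy beside them.

Take a point on the climb and read those two bonds there. 24% into the stretch of the path in which the bonds change, the electronic energy at B3LYP-D3(BJ)/def2-SVP in the gas phase stands at 21.3 kcal/mol above the minimum at the reactant end of the path; O9-C1 is 1.80 Å long (bond order 0.52), C1-C4 is 1.78 Å long (0.68).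

Next question: where is the top? The transition state lies at 49% of the stretch of the path in which the bonds change. What do O9-C1 and C1-C4 look like at that spot? 49% into the stretch of the path in which the bonds change, the electronic energy at B3LYP-D3(BJ)/def2-SVP in the gas phase stands at 28.8 kcal/mol above the minimum at the reactant end of the path; O9-C1 is 2.07 Å long (bond order 0.25), C1-C4 is 2.09 Å long (0.35). O9-C1 is further along than C1-C4 at the transition state. The blind forecast that the transition state would be central does not hold: judged by how far the bond changes have come, the transition state is late.

How high is the step? The climb comes out as a barrier of 28.8 kcal/mol in electronic energy above the minimum at the reactant end of the path at B3LYP-D3(BJ)/def2-SVP in the gas phase. Beside it stands a barrier of 28.5 kcal/mol in electronic energy above the minimum at the reactant end of the path at ωB97M-V/def2-TZVP//B3LYP-D3(BJ)/def2-SVP in the gas phase. For the height, the blind forecast of 28.0 kcal/mol for the barrier in electronic energy above the minimum at the reactant end of the path at B3LYP-D3(BJ)/def2-SVP in the gas phase lies 0.8 kcal/mol under the calculated value and counts as a hit.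

Do the two bonds change together or one after the other? O9-C1 reaches half of its change at 27% of the stretch of the path in which the bonds change, and C1-C4 reaches half of its change at 43% of that stretch. The sequence: the blind forecast that C1-C4 would change before O9-C1 along the path does not hold: along the path C1-C4 lags behind O9-C1. As for the shape of the path, the forecast that the path would run in two stages does not hold: along the path the bonds change in one stage.

One more look at the leaving carbon, further on in the stretch. 98% into the stretch of the path in which the bonds change, the electronic energy at B3LYP-D3(BJ)/def2-SVP in the gas phase stands at 23.9 kcal/mol above the minimum at the reactant end of the path; O9-C1 is 2.47 Å long (bond order 0.07), C1-C4 is 2.71 Å long (0.05).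

At 98% of that stretch the path is not yet at its end: the energy there lies 4.1 kcal/mol above the minimum at the product end of the path. The calculation gives a reaction energy of 19.8 kcal/mol in electronic energy between the minima at the two ends of the path at B3LYP-D3(BJ)/def2-SVP in the gas phase.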